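`CC[C:6]#[N+:8][O-:2].CO/[CH:5]=[CH:7]/C=O>>CC[C:6]1=[N:8][O:2][C@H:5](OC)[C@H:7]1C=O`

`CC[C:6]#[N+:8][O-:2].O=C/[CH:7]=[CH:5]/C(F)(F)F>>CC[C:6]1=[N:8][O:2][C@H:5](C(F)(F)F)[C@H:7]1C=O`

Taken from left to right as drawn, the one reaction is a 1,3-dipolar cycloaddition of a nitrile oxide to an alkene and so is the other.

The single change between the two structures is the group on C5: the methoxy member carries a methoxy group there, the trifluoromethyl member a trifluoromethyl group. On the left-hand side of each reaction stand two separate molecules. One is common to both members: a nitrile oxide with an ethyl group on C6, a triple bond C6-N8, a positive formal charge on N8 and a negative one on O2. The other is an alkene with the double bond C7-C5, a formyl group on C7 and the varied group on C5. On the right-hand side stands one molecule, built on a five-membered ring of C6, N8, O2, C5 and C7. Two bonds are new there, C6-C7 and O2-C5. C7-C5 drops to a single bond, C6-N8 is drawn as a double bond, and the formal charges on N8 and O2 are gone. On both sides the varied group is bonded directly to C5, through its oxygen in the methoxy member and through its carbon in the trifluoromethyl member. C5 is an end of the new bond O2-C5, and the group stands next to C7.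

Gas phase and electronic energy are common to the four reaction energies; for both members the reaction energy is taken between the separate, relaxed molecules of the two sides, right-hand side less left-hand side; lower means more negative or less positive, and a lower member is named only where the two differ by more than 1.0 kcal/mol; at neither level is a structure relaxed again: reactants and products stand as optimised at B3LYP-D3(BJ)/def2-SVP.

At B3LYP-D3(BJ)/def2-SVP the reaction energy of the methoxy member is -36.8 kcal/mol and that of the trifluoromethyl member -41.1 kcal/mol: a difference of 4.3 kcal/mol, and the trifluoromethyl member lies lower.

At B3LYP-D3(BJ)/def2-TZVP the methoxy member shows a reaction energy of -31.9 kcal/mol, the trifluoromethyl member one of -35.3 kcal/mol; the two differ by 3.4 kcal/mol, with the trifluoromethyl member the lower.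

The difference, the trifluoromethyl member's reaction energy less the methoxy member's, is what a formal exchange would cost or give: the trifluoromethyl member's reaction forwards together with the methoxy member's backwards.

The methoxy member's reaction energy shifts by +4.9 kcal/mol between B3LYP-D3(BJ)/def2-SVP and B3LYP-D3(BJ)/def2-TZVP; the trifluoromethyl member's shifts by +5.8 kcal/mol; with its sign, the difference is -4.3 kcal/mol before and -3.4 kcal/mol after the change, 0.9 kcal/mol apart.

In this class, where 865 pairs of 961 reactions are counted, signs aside, the median is 4.4 kcal/mol for a reaction energy's shift and 0.5 kcal/mol for a difference's change, and 0.9 kcal/mol bounds the change in eight pairs out of ten; a lower member can be named at B3LYP-D3(BJ)/def2-SVP in 624 pairs: at B3LYP-D3(BJ)/def2-TZVP the same member is lower in 541, the other in none, and the call is too close in 83; this pair was itself counted.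

If a further pair from the class is to be judged, the difference at B3LYP-D3(BJ)/def2-TZVP can be put equal to the one at B3LYP-D3(BJ)/def2-SVP, a rule that is off by 0.9 kcal/mol or less eight times out of ten; the lower member stays the lower in 541 of 624 pairs that can be ranked; one reaction energy alone shifts by 4.4 kcal/mol in the median, at least double the 0.5 kcal/mol of a difference; the counts compare one setting with the other and give no verdict on either level.

This pair's own difference changes by 0.9 kcal/mol between the two settings, within the rule's 0.9 kcal/mol; at B3LYP-D3(BJ)/def2-SVP as at B3LYP-D3(BJ)/def2-TZVP, the lower reaction energy belongs to the trifluoromethyl member.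

How often such an estimate holds was counted on some computed cases of the class; for further cases it may hold less often.

B3LYP-D3(BJ)/def2-TZVP puts the reaction energies too high: on the same geometries ωB97M-V/def2-TZVP gives -44.8 kcal/mol for the methoxy member and -47.3 kcal/mol for the trifluoromethyl member.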